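Bonds to make and break, reading `c1cc([C:2]#[CH:9])co1.C1CO[BH:6]O1>>c1cc(/[CH:2]=[CH:9]/[B:6]2OCCO2)co1`: C9-B6 forms, C2-H6 forms, B6-H6 breaks. The step drawn here, read from left to right, is a hydroboration of an alkyne by a free monomeric borane, boron and hydrogen adding to one side over four centres. The alkyne partner is `[CH:9]#[C:2]c1ccoc1`: a furan ring with a terminal ethynyl group on the ring carbon one atom removed from the ring oxygen. Of the two alkyne carbons, C2 is the inner one, bonded to that ring carbon, and C9 is the outer one, carrying its own hydrogen. The borane is `[BH:6]1OCCO1`: B6 stands in a five-membered ring with two oxygens and two methylene carbons, and H6 is the one hydrogen on boron. C9-C2 is drawn triple in the alkyne and double in the product. New in `[CH:9](=[CH:2]\c1ccoc1)/[B:6]1OCCO1`: C9 now bears B6 beside its own hydrogen, C2 bears the former H6 beside the furan ring, and the furan ring and the boron ring are drawn on opposite sides of C9-C2. The geometries come from B3LYP-D3(BJ)/def2-SVP; the barriers, electronic energies in the gas phase, count from the separated molecules. +4.8 kcal/mol: by so much this step's barrier moves from B3LYP-D3(BJ)/def2-SVP, 33.3 kcal/mol, to B3LYP-D3(BJ)/def2-TZVP, 38.1 kcal/mol. Of its class 67 steps are computed alike: for them that move has a median of +4.1 kcal/mol, and eight of ten lie between +3.5 kcal/mol and +5.6 kcal/mol: this step lies inside that span. For a next step computed alike expect the barrier at B3LYP-D3(BJ)/def2-TZVP within 1.5 kcal/mol of its barrier at B3LYP-D3(BJ)/def2-SVP plus the class's median: it held in eight of ten or more of these steps. This step's own barriers, 33.3 kcal/mol at B3LYP-D3(BJ)/def2-SVP and 38.1 kcal/mol at B3LYP-D3(BJ)/def2-TZVP, differ by 4.8 kcal/mol; the sum with the median, 37.4 kcal/mol, is 0.7 kcal/mol off, within the allowance. The 67 steps counted include this step.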